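How high is the barrier of the step in front of you? Here it is, as drawn: `c1(c(c(OCc2oc(nn2)-c2ccc(cc2)F)c[n:5]n1CC)Cl)=O.[CH3:8][Br:2]>>c1c(ccc(c1)F)-c1nnc(COc2c(Cl)c(n([n+:5]([CH3:8])c2)CC)=O)o1.[Br-:2]`.

As drawn, the step is a displacement of halide from an alkyl halide by a pyridine-type ring nitrogen.

What must change? Two bonds: N5-C8 forms and C8-Br2 breaks. C8 carries three hydrogens besides the bromine. The substrate carries a six-membered ring with two adjacent nitrogens. One bears the ethyl group; the other is N5, whose other neighbour is a ring carbon with a hydrogen. The carbonyl group, the chlorine and the ether side chain sit on the remaining ring carbons. On the right of the arrow, N5 bears a positive formal charge and bromide stands alone as an anion.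

How long are the two bonds at the transition state, and do N5, C8 and Br2 line up? Take the drawn reactant for comparison: you read C8-Br2 at 1.94 Å at the reactant end of the path. The optimised structure has an N5-C8 separation of 1.84 Å and C8-Br2 at 2.56 Å in the transition state, with N5-C8-Br2 at 179° at the transition state. Beside that stands N5-C8 at 1.48 Å at the path's product end.

Now the bonding: GFN2-xTB gave both the charges and the Wiberg bond orders. How far has each bond changed at the transition state? You find a bond order of 0.47 for N5-C8 at the transition state and a bond order of 0.45 for C8-Br2. And which partner gives electrons? The substrate has given up charge at the transition state, and the bromomethane has taken up charge at the saddle point.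

Now the height you asked about. A neural network potential named OrbMol v2 gave both energies and geometries. As for energies, gas-phase electronic energy is meant, measured from the partners' complex, except where stated. For this step the computation finds a barrier of 41.8 kcal/mol. The path began from one initial conformer. The potential mimics ωB97M-V in def2-TZVPD.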